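Student: What happens when these two molecules meet, and how high is the climb between them?

Tutor: Start at the reactant end of the path and read the structures as drawn: `COC(=O)[N-:5][N+:4](C)=[CH2:3].c1cc(C[C:7]#[CH:8])co1>>COC(=O)[N:5]1[N:4](C)[CH2:3][CH:8]=[C:7]1Cc1ccoc1`. The molecule on the left has a chain of three atoms, C3, N4 and N5. C3 is a methylene end, joined by a double bond to N4. N4 bears a methyl group and a formal positive charge. N5 is joined to N4 by a single bond, bears a formal negative charge and carries the methoxycarbonyl group. The molecule beside it holds a triple bond between C7 and C8. C8 is the terminal carbon, with its hydrogen. C7 bears a methylene group, and that methylene is attached to a five-membered ring with one oxygen atom in it.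

Now compare the two sides. On the right C3 is bonded to C8 and N5 to C7, so two bonds form: C3-C8 and N5-C7. C3-N4 drops to a single bond, and C8-C7 goes from a triple bond to a double bond. The formal charges on N4 and N5 are gone. The right side holds a new five-membered ring with both nitrogens in it, and the oxygen ring stays as drawn on both sides. The step drawn here, read from left to right, is a 1,3-dipolar cycloaddition of an azomethine imine to an alkyne.

Numbers need a convention. The setting, unless another is named: electronic energy, B3LYP-D3(BJ)/def2-SVP, the gas phase, with a barrier measured from the complex of the two partners. Bond orders are Wiberg bond orders in the IAO basis and charges are IAO charges.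

Take the atom pairs that are to bond, C3 with C8 and N5 with C7: 1% into the stretch of the path in which the bonds change, the electronic energy at B3LYP-D3(BJ)/def2-SVP in the gas phase stands at 3.7 kcal/mol above the complex of the two partners; C3-C8 is 2.70 Å long (bond order 0.07), N5-C7 is 2.63 Å long (0.05).

Where along this stretch does the transition state lie? The transition state lies at 31% of the stretch of the path in which the bonds change. How far have the bond changes come there? Judged by how far the bond changes have come at the transition state, 24% on average (under 40% early, over 60% late), the transition state is early; the per cent of the stretch says where it lies on the way, which is another measure. And how high is it? The calculation gives a barrier of 8.2 kcal/mol at B3LYP-D3(BJ)/def2-SVP in the gas phase, in electronic energy, above the complex of the two partners. Beside that stands a barrier of 11.2 kcal/mol at ωB97M-V/def2-TZVP//B3LYP-D3(BJ)/def2-SVP in the gas phase, in electronic energy, above the complex of the two partners. The path has a single stage.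

Past the transition state, the atoms to read are C3, C8, N5 and C7: 96% into the stretch of the path in which the bonds change, the electronic energy at B3LYP-D3(BJ)/def2-SVP in the gas phase stands at 47.8 kcal/mol below the complex of the two partners; C3-C8 is 1.54 Å long (bond order 0.99), N5-C7 is 1.59 Å long (0.93). The point at 96% of that stretch is not the path's end: its energy stands 15.3 kcal/mol above the minimum at the product end of the path. For the step as drawn, the calculation finds a -63.1 kcal/mol reaction energy at B3LYP-D3(BJ)/def2-SVP in the gas phase, in electronic energy, between the minima at the two ends of the path.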